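`F[C:1]1=[CH:13][CH2:8][CH2:4][CH:10]=[CH:6]1.Cl[C:12]#[CH:11]`

Two bonds have to break, H8-C8 and C4-H4, and two have to form, H8-C11 and H4-C12, in `F[C:1]1=[CH:13][CH2:8][CH2:4][CH:10]=[CH:6]1.Cl[C:12]#[CH:11]>>F[c:1]1[cH:13][cH:8][cH:4][cH:10][cH:6]1.Cl[CH:12]=[CH2:11]`. Read the labels with care and take nothing on trust. H8 sits on C8 on the left and ends on C11; H4 sits on C4 and ends on C12. C8 and C4 are bonded to each other, so the two departing hydrogens start on neighbouring carbons. The ring of `F[C:1]1=[CH:13][CH2:8][CH2:4][CH:10]=[CH:6]1` holds six carbons and bears one fluorine. That fluorine stands on C1, which is drawn double-bonded to C13; C10 and C6 carry the other drawn double bond, and C6-C1 links the two. C11 and C12 are joined by the triple bond of `[CH:11]#[C:12]Cl`, and chlorine stands on C12. On the right the ring is `F[c:1]1[cH:13][cH:8][cH:4][cH:10][cH:6]1` and the other partner is `[CH2:11]=[CH:12]Cl`, with the former H4 on C12 and the former H8 on C11. The drawing names the atoms and stops there: it gives neither the height of the climb nor the order in which the bonds change.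

As drawn, from left to right, this step is a transfer of two hydrogens from a cyclohexadiene to an alkyne, drawn as one step. By bond order is meant the Wiberg bond order in the IAO basis. The setting, unless another is named: electronic energy, B3LYP-D3(BJ)/def2-SVP, the gas phase, with a barrier measured from the complex of the two partners.

So where do H8 and H4 stand, measured from C11 and C12 and from their own carbons? In the calculation, once 26% of the stretch of the path in which the bonds change lies behind, the electronic energy at B3LYP-D3(BJ)/def2-SVP in the gas phase has come to 22.1 kcal/mol above the complex of the two partners; H8-C11 measures 1.76 Å (bond order 0.11), H4-C12 measures 1.75 Å (0.11), H8-C8 measures 1.12 Å (0.82), C4-H4 measures 1.13 Å (0.82).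

Where, on that stretch, does the transition state lie? The transition state comes at 44% of the stretch of the path in which the bonds change. And how high does it stand? The climb comes out as a barrier of 26.6 kcal/mol above the complex of the two partners, in electronic energy at B3LYP-D3(BJ)/def2-SVP in the gas phase. Beside it stands a barrier of 35.7 kcal/mol above the complex of the two partners, in electronic energy at ωB97M-V/def2-TZVP//B3LYP-D3(BJ)/def2-SVP in the gas phase.

How far have the forming and breaking bonds come by then? Early or late is judged here by the bond orders: on average the four forming and breaking bonds have come 31% of their way at the transition state (early under 40%, late over 60%), which makes it early; the place on the way, in per cent of the stretch, is a second measure. Does H8-C8 run ahead of H8-C11 at that point? H8-C8 and H8-C11 are about equally far along at the transition state. And does C4-H4 run ahead of H4-C12? At the transition state, C4-H4 and H4-C12 are about equally far along.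

Do H8-C8 and C4-H4 go one after the other, or together? Along the path H8-C8 and C4-H4 change together. And H4-C12 and H8-C11? Along the path H4-C12 and H8-C11 change together. Along the path the bonds change in one stage.

Has H8 truly left C8 further on, and has H4 truly left C4? On the computed path, once 75% of the stretch of the path in which the bonds change lies behind, the electronic energy at B3LYP-D3(BJ)/def2-SVP in the gas phase has come to 14.5 kcal/mol below the complex of the two partners; H8-C11 measures 1.10 Å (bond order 0.84), H4-C12 measures 1.09 Å (0.82), H8-C8 measures 1.73 Å (0.09), C4-H4 measures 1.66 Å (0.11). From the point at 75% of that stretch the energy has 47.1 kcal/mol yet to fall to the minimum at the product end of the path. The step has a reaction energy of -61.6 kcal/mol between the minima at the two ends of the path, in electronic energy at B3LYP-D3(BJ)/def2-SVP in the gas phase.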